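What changes between the labelled atoms in the step below, and what barrier does the calculation give for it?

In the reaction as drawn, `C[N+:9]([C-:7](Cl)[CH:8]=[CH2:1])=[CH2:5]>>C[N:9]1[C:7](Cl)=[CH:8][CH2:1][CH2:5]1`, C7 carries a chlorine atom and a vinyl group made up of C8 and C1, and N9 carries a methyl group and a methylene group, C5. The step drawn here, read from left to right, is a 1,5-electrocyclisation of a C-vinyl azomethine ylide.

The reactant is an open chain of five heavy atoms in a row, C1, C8, C7, N9 and C5, with a methylene group at each end. Its two formal charges stand on neighbouring atoms: C7 bears the negative charge and N9 the positive one, and the molecule as a whole is neutral. C1 is double-bonded to C8, which bears one hydrogen, and C8 is single-bonded to C7. N9 is single-bonded to C7 and double-bonded to C5. The chlorine atom and the methyl group take part in none of the bonds that change, and no hydrogen changes its place.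

The two methylene ends, C1 and C5, are the atoms that meet. One bond forms in this step, C5-C1, and no bond breaks. C7-C8 rises to a double bond. N9-C5 drops to a single bond, and C8-C1 drops to a single bond as well.

The product, `C[N:9]1[CH2:5][CH2:1][CH:8]=[C:7]1Cl`, is a five-membered ring closed by the new bond: C7 keeps its chlorine atom and now bears the double bond to C8, C1 and C5 are methylene groups joined to each other, and N9, with its methyl group, is a neutral amine nitrogen.

Barriers from the reactant at its lowest located minimum, in electronic energy, in the gas phase, on geometries optimised at B3LYP-D3(BJ)/def2-SVP. -1.9 kcal/mol: by so much this step's barrier moves from B3LYP-D3(BJ)/def2-SVP, 12.1 kcal/mol, to ωB97M-V/def2-TZVP, 10.2 kcal/mol. Eight of ten of the 49 steps of its class computed alike show a move between -1.9 kcal/mol and -0.7 kcal/mol, with a median of -1.6 kcal/mol: this step lies at the lower edge of that span. Add the class's median to a barrier at B3LYP-D3(BJ)/def2-SVP: in eight of ten or more of these steps the sum lay within 0.9 kcal/mol of the barrier at ωB97M-V/def2-TZVP; on a next step of the class allow for as much. This step's own sum, 10.5 kcal/mol, misses its barrier at ωB97M-V/def2-TZVP by 0.3 kcal/mol: within the allowance; with nothing added the two barriers lie 1.9 kcal/mol apart; this step is itself among the 49 steps counted.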